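Look at the two molecules as drawn before you think of any energy. The first is `C[C:9](C)=[N+:1]=[N-:2]`: C9 carries two methyl groups and is double-bonded to N1, which bears the formal positive charge, and N1 is double-bonded to the terminal N2, which bears the formal negative charge. The second is `C/[CH:6]=[CH:7]/CO`: an alkene with a methyl group on C6 and a hydroxymethyl group on C7, the two groups on opposite sides of the double bond.

What has to happen for these to become `C[C:9]1(C)[N:1]=[N:2][C@@H:7](CO)[C@@H:6]1C`? Read the product ring round: C9, N1, N2, C7, C6 and back to C9. That is a ring of five atoms. C9-C6 forms and N2-C7 forms. C9-N1 drops to a single bond, and C6-C7 drops to a single bond as well. N1 and N2 are still joined by a double bond in the product, and the formal charges are gone. The methyl group on C6 now stands next to the carbon with the two methyl groups, and the hydroxymethyl group on C7 stands next to N2.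

That much you can read off the drawings. How high is the barrier? And how does the number depend on the level at which you ask? You need a convention before any number: energies are given in electronic energy at B3LYP-D3(BJ)/def2-SVP in the gas phase, unless something else is named, and a barrier is counted from the separated molecules. The saddle point and the minima on both sides were optimised at B3LYP-D3(BJ)/def2-SVP, and every other level is a single point on those structures.

Start with the geometry's own level, where the calculation finds a barrier in electronic energy above the separated molecules at B3LYP-D3(BJ)/def2-SVP in the gas phase that comes to 9.8 kcal/mol. The step as a whole has a -37.7 kcal/mol reaction energy in electronic energy between the separate, relaxed molecules of the two sides at B3LYP-D3(BJ)/def2-SVP in the gas phase.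

Now change the basis set alone. What comes out? You get a barrier in electronic energy above the separated molecules at B3LYP-D3(BJ)/6-31G(d)//B3LYP-D3(BJ)/def2-SVP in the gas phase that comes to 8.7 kcal/mol. As for the shift, going from B3LYP-D3(BJ)/def2-SVP to B3LYP-D3(BJ)/6-31G(d)//B3LYP-D3(BJ)/def2-SVP, in electronic energy in the gas phase, lowers the barrier, counted from the separated molecules, by 1.2 kcal/mol.

Next, a second functional's name. Here the single points yield a barrier in electronic energy above the separated molecules at M06-2X/6-31G(d)//B3LYP-D3(BJ)/def2-SVP in the gas phase that comes to 11.5 kcal/mol, and going from B3LYP-D3(BJ)/def2-SVP to M06-2X/6-31G(d)//B3LYP-D3(BJ)/def2-SVP, in electronic energy in the gas phase, raises the barrier, counted from the separated molecules, by 1.7 kcal/mol. The reaction energy at this level is a -47.4 kcal/mol reaction energy in electronic energy between the separate, relaxed molecules of the two sides at M06-2X/6-31G(d)//B3LYP-D3(BJ)/def2-SVP in the gas phase.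

The third name comes with two basis sets. With one of them, the result is a barrier in electronic energy above the separated molecules at ωB97X-D/def2-SVP//B3LYP-D3(BJ)/def2-SVP in the gas phase that comes to 13.0 kcal/mol, and going from B3LYP-D3(BJ)/def2-SVP to ωB97X-D/def2-SVP//B3LYP-D3(BJ)/def2-SVP, in electronic energy in the gas phase, raises the barrier, counted from the separated molecules, by 3.2 kcal/mol. With the other, the same structures show a barrier in electronic energy above the separated molecules at ωB97X-D/def2-TZVP//B3LYP-D3(BJ)/def2-SVP in the gas phase that comes to 15.4 kcal/mol. And the shift against the geometry's own level? In the calculation, going from B3LYP-D3(BJ)/def2-SVP to ωB97X-D/def2-TZVP//B3LYP-D3(BJ)/def2-SVP, in electronic energy in the gas phase, raises the barrier, counted from the separated molecules, by 5.6 kcal/mol.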